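Let us put the step on the board: `N(c1nc2cc(-c3cnc(nc3)N3CCC[C:7](C)CC3)cc(-c3ncccc3)c2s1)C(=O)NCC.COC(=O)[CH:5]=[CH2:4]>>n1ccccc1-c1cc(-c2cnc(N3CCC[C@:7](CC3)([CH2:4][CH:5]C(OC)=O)C)nc2)cc2nc(NC(NCC)=O)sc12`. The substrate carries a saturated ring of seven atoms, one of them a nitrogen. C7 belongs to that ring, and as drawn it holds the unpaired electron. It bears a methyl group and two ring methylene neighbours, and it has no hydrogen. In the methyl acrylate, C4 is the methylene end of the alkene, and C5 carries one hydrogen and the ester group. In the product, C7 has four carbon neighbours, and the unpaired electron stands on C5, next to the ester group.

The change drawn is an attack of a carbon radical on an alkene bearing an acceptor group. One bond forms, C7-C4, and C4-C5 becomes a single bond. Nothing breaks as drawn. How close do C7 and C4 come at the transition state, given the methyl group and two ring methylenes on C7? And how far has the double bond at C4 and C5 stretched there?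

The calculation yields C7-C4 of length 2.30 Å at the saddle point, beside C4-C5 at 1.35 Å at the transition state. We write next to these C4-C5 measuring 1.32 Å in the path's first minimum. On the other side of the board we have C7-C4 measuring 1.56 Å at the path's end and C4-C5 measuring 1.48 Å at the product end of the path.

Now, how high is the climb, and where does the step come out? For the energies, the measure is gas-phase electronic energy, from the complex of both partners. Both energies and geometries come from OrbMol v2 (a neural network potential). This addition has a barrier of 6.6 kcal/mol. On the product side we write a -20.1 kcal/mol reaction energy, from start to end of the path. The start is one located arrangement of the partners, in one conformer, which need not be the lowest. The potential imitates ωB97M-V in def2-TZVPD.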